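What changes between the atoms when this nitrile imine meets this alkene, and how far is the barrier corrected?

The bonds change in a ring of five reacting atoms at the saddle point, and the reaction as drawn is `[CH:4]#[N+:7][NH-:2].COC[CH:9]=[CH2:6]>>COC[C@H:9]1[NH:2][N:7]=[CH:4][CH2:6]1`. The step drawn here, read from left to right, is a 1,3-dipolar cycloaddition of a nitrile imine to an alkene.

Let us take the two molecules one at a time. The nitrile imine `[CH:4]#[N+:7][NH-:2]` is a chain of three heavy atoms, C4, N7 and N2. C4 is a carbon with one hydrogen, joined by a triple bond to N7. N7 stands in the middle of the chain and carries the formal positive charge. N2 stands at the other end, with one hydrogen and the formal negative charge.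

The alkene `[CH2:6]=[CH:9]COC` has its double bond between C9 and C6. C6 is a methylene end with two hydrogens. C9 carries one hydrogen and the methoxymethyl group, a chain that runs from C9 through a methylene carbon and an oxygen to a methyl group. This group takes no part in the bond changes as drawn.

Now join the two ends of the chain to the two alkene carbons. C4-C6 forms, linking the carbon end of the nitrile imine to the methylene end of the alkene. N2-C9 forms, linking the nitrogen end to the carbon that holds the methoxymethyl group. C6-C9, drawn double in the alkene, drops to a single bond. C4-N7, drawn triple in the nitrile imine, is drawn double in the product.

The product has a new ring of five atoms and no formal charges. In it, C9 is a stereocentre with the methoxymethyl group and one hydrogen, N2 keeps its hydrogen, N7 has none, C4 keeps one hydrogen, and C6 keeps two.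

In this class two molecules meet at the saddle point; level, geometries and harmonic frequencies: B3LYP-D3(BJ)/def2-SVP, gas phase; both barriers count from the separated molecules. Zero-point energy is what a molecule's vibrations keep at absolute zero; a barrier takes in its change from starting point to saddle point. 3.8 kcal/mol in electronic energy, 5.5 kcal/mol with zero-point energy: a correction of +1.7 kcal/mol. 176 reactions counted for the class: a median correction of +1.4 kcal/mol, four in five between +0.8 kcal/mol and +1.6 kcal/mol. A margin of 0.6 kcal/mol around the electronic barrier plus 1.4 kcal/mol took in at least four in five of these reactions: keep it for a further reaction. Here: 5.2 kcal/mol by the sum, 5.5 kcal/mol by the calculation: 0.3 kcal/mol apart, inside the margin.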